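Student: These two molecules can join in four ways, so how do I tell the ways apart, and what happens along each one?

Tutor: Start with what all four share. They begin from the same two molecules, `CC/[CH:1]=[N+:5](/C)[O-:8]` and `C/[CH:3]=[CH:4]/CC#N`. In the nitrone, C1 is double-bonded to N5 and carries an ethyl group; N5 carries a methyl group and the positive formal charge, and O8 has the negative one. In the other molecule, C3 and C4 are joined by a double bond; C3 carries a methyl group and C4 a cyanomethyl group. Each path makes two new bonds, one at C1 and one at O8, and the reacting atoms form a ring of five atoms. In each path C1-N5 drops to a single bond and C3-C4 drops to a single bond.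

The fork lies in which alkene carbon goes where. One way of joining is `CC/[CH:1]=[N+:5](/C)[O-:8].C/[CH:3]=[CH:4]/CC#N>>CC[C@H:1]1[N:5](C)[O:8][C@@H:4](CC#N)[C@@H:3]1C`, where C1-C3 and O8-C4 form. The other is `CC/[CH:1]=[N+:5](/C)[O-:8].C/[CH:3]=[CH:4]/CC#N>>CC[C@H:1]1[N:5](C)[O:8][C@@H:3](C)[C@@H:4]1CC#N`, where C1-C4 and O8-C3 form. The way that forms C1-C3 comes as two paths, the endo methyl-bearing carbon at carbon path and the exo methyl-bearing carbon at carbon path. The way that forms C1-C4 comes as the exo methyl-bearing carbon at oxygen path and the endo methyl-bearing carbon at oxygen path. Within a pair, the two drawn products differ in the configuration at C1.

To speak of the bonds we need one convention: by bond order is meant the Wiberg bond order in the IAO basis, by charge the IAO charge, at B3LYP-D3(BJ)/def2-SVP. Now the open questions. How far have the two new bonds come at each transition state? How high is each barrier? Where does each transition state stand along its path, and what charge do the alkene carbons carry there?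

Begin with the pair that forms C1-C3. C1-C3 has made 42% of its change in bond order at the transition state of the endo methyl-bearing carbon at carbon path, and O8-C4 has made 36% of its change in bond order. In its exo partner, C1-C3 has made 42% of its change in bond order at the transition state of the exo methyl-bearing carbon at carbon path, and O8-C4 has made 37% of its change in bond order. Now the pair that forms C1-C4. On its exo path, C1-C4 has made 42% of its change in bond order at the transition state of the exo methyl-bearing carbon at oxygen path, and O8-C3 has made 38% of its change in bond order. On its endo path, C1-C4 has made 40% of its change in bond order at the transition state of the endo methyl-bearing carbon at oxygen path, and O8-C3 has made 38% of its change in bond order.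

How high, then, is each barrier? What follows is electronic energy at ωB97M-V/def2-TZVP on geometries from B3LYP-D3(BJ)/def2-SVP in the gas phase, with each barrier counted from the separated molecules, wherever nothing else is named. In the calculation, in rising order of the barrier in electronic energy above the separated molecules at ωB97M-V/def2-TZVP//B3LYP-D3(BJ)/def2-SVP in the gas phase: the exo methyl-bearing carbon at oxygen path, 13.6 kcal/mol; the endo methyl-bearing carbon at carbon path, 15.4 kcal/mol; the endo methyl-bearing carbon at oxygen path, 16.9 kcal/mol, and the exo methyl-bearing carbon at carbon path, 17.5 kcal/mol, about the same.

That brings us to the verdict among the computed paths: the exo methyl-bearing carbon at oxygen path is favoured over the endo methyl-bearing carbon at carbon path, of the paths computed. As for the gap between these two, the barrier in electronic energy above the separated molecules at ωB97M-V/def2-TZVP//B3LYP-D3(BJ)/def2-SVP in the gas phase of the exo methyl-bearing carbon at oxygen path lies 1.8 kcal/mol below that of the endo methyl-bearing carbon at carbon path.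

Where along the path does each transition state stand? The transition state of the endo methyl-bearing carbon at carbon path is early, and the transition state of the exo methyl-bearing carbon at carbon path is early. The transition state of the endo methyl-bearing carbon at oxygen path is early, and the transition state of the exo methyl-bearing carbon at oxygen path is central. The optimised structures also give a comparison of the two new bonds on one path: C1-C4 and O8-C3 are about equally far along at the transition state of the endo methyl-bearing carbon at oxygen path.

What charge do the alkene carbons carry? On the endo path that forms C1-C3, the calculation has C3 with a charge of -0.16 e at the transition state of the endo methyl-bearing carbon at carbon path and C4 with a charge of -0.07 e. On the exo path that forms C1-C3, the alkene carbons show C3 with a charge of -0.18 e at the transition state of the exo methyl-bearing carbon at carbon path and C4 with a charge of -0.08 e. On the exo path that forms C1-C4, they show C4 with a charge of -0.19 e at the transition state of the exo methyl-bearing carbon at oxygen path and C3 with a charge of -0.05 e. On the endo path that forms C1-C4, they show C4 with a charge of -0.20 e at the transition state of the endo methyl-bearing carbon at oxygen path and C3 with a charge of -0.05 e.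

And what of the rings that result? The product `CC[C@@H]1[C@@H](C)[C@H](CC#N)ON1C` comes with a reaction energy on the endo methyl-bearing carbon at carbon path of -33.4 kcal/mol in electronic energy between the separate, relaxed molecules of the two sides at ωB97M-V/def2-TZVP//B3LYP-D3(BJ)/def2-SVP in the gas phase. The product `CC[C@H]1[C@@H](C)[C@H](CC#N)ON1C` comes with a reaction energy on the exo methyl-bearing carbon at carbon path of -32.5 kcal/mol in electronic energy between the separate, relaxed molecules of the two sides at ωB97M-V/def2-TZVP//B3LYP-D3(BJ)/def2-SVP in the gas phase. The product `CC[C@@H]1[C@@H](CC#N)[C@H](C)ON1C` comes with a reaction energy on the exo methyl-bearing carbon at oxygen path of -33.9 kcal/mol in electronic energy between the separate, relaxed molecules of the two sides at ωB97M-V/def2-TZVP//B3LYP-D3(BJ)/def2-SVP in the gas phase. The product `CC[C@H]1[C@@H](CC#N)[C@H](C)ON1C` comes with a reaction energy on the endo methyl-bearing carbon at oxygen path of -34.0 kcal/mol in electronic energy between the separate, relaxed molecules of the two sides at ωB97M-V/def2-TZVP//B3LYP-D3(BJ)/def2-SVP in the gas phase.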